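Which groups sit on or next to the reacting atoms of `F/[CH:8]=[CH:4]/[O:9][CH2:6][C:1]#[CH:5]>>F[C@@H:8]([CH:5]=[C:1]=[CH2:6])[CH:4]=[O:9]`?

The step drawn here, read from left to right, is a propargyl Claisen-type [3,3]-sigmatropic rearrangement to an allene.

What stands on the left? One open chain. C8 carries the fluorine atom and is doubly bonded to C4, and C4 carries O9; fluorine and O9 stand trans across that double bond. O9 is joined to the methylene carbon C6, and C6 to C1, one end of the triple bond C1-C5. C5 is the terminal alkyne carbon, with one hydrogen.

What stands on the right? Again one molecule, an aldehyde with C4 as its carbonyl carbon and O9 as its oxygen. Its neighbouring carbon, C8, is a stereocentre bearing fluorine, hydrogen and the allene chain through C5, with C1 as the central allene carbon and C6 as its methylene end.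

Which bonds differ between the two sides? C8-C5 forms and O9-C6 breaks. C4-O9 rises to a double bond, and C8-C4 drops to a single bond. C6-C1 rises to a double bond, and C1-C5 drops to a double bond.

Each reaction energy is the difference between the reactant and the product, each at its lowest located minimum: what the product side has, less what the reactant side has; the class is one in which one molecule becomes another; a single level serves throughout, B3LYP-D3(BJ)/def2-SVP in the gas phase, for geometries and harmonic frequencies too. The electronic reaction energy of this step, -26.6 kcal/mol, becomes -27.7 kcal/mol with zero-point energy: the correction amounts to -1.1 kcal/mol. The correction is a change in zero-point energy, the energy that every vibration keeps even at absolute zero: no molecule is gained or lost here, so the correction reflects stiffer or softer vibrations, not more or fewer of them. Class aside, over 14,077 computed steps in which one molecule becomes another, none larger than 26 non-hydrogen atoms, the median correction is 0.0 kcal/mol, four in five from -0.9 kcal/mol to +1.8 kcal/mol; for a step whose class is not counted, that gives: the electronic reaction energy as it stands, margin 1.8 kcal/mol. In this one class 197 steps are counted: median correction -0.9 kcal/mol, four fifths of them between -1.2 kcal/mol and -0.3 kcal/mol; the step told here stands inside that range. With the class known, take 0.9 kcal/mol off a further step's electronic reaction energy to get the one with zero-point energy, with a margin of 0.6 kcal/mol, that range's farthest reach from its median; the two margins come from how far the corrections scatter; the error of the level itself is in neither. Worked on this step, the rule by the count of molecules keeps -26.6 kcal/mol; computed: -27.7 kcal/mol; 1.1 kcal/mol apart, inside the count's margin of 1.8 kcal/mol. With the class's median instead, -26.6 kcal/mol less 0.9 kcal/mol makes -27.5 kcal/mol, 0.2 kcal/mol away from the computed -27.7 kcal/mol, inside the class's margin of 0.6 kcal/mol; of the two the class's rule lands nearer.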